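`CC(C)[C:7]([O:5][CH2:8][CH:3]=[CH2:9])=[S:6]>>CC(C)[C:7](=[O:5])[S:6][CH2:9][CH:3]=[CH2:8]`

`c1ccc([C:7]([O:5][CH2:8][CH:3]=[CH2:9])=[S:6])nc1>>c1ccc([C:7](=[O:5])[S:6][CH2:9][CH:3]=[CH2:8])nc1`

The two reactions drawn here belong to one class: read from left to right, each is a [3,3] rearrangement of an O-allylic thiono compound to the S-allylic thiolo compound, drawn as one step.

The single change between the two structures is the group on C7: an isopropyl group in the isopropyl member, a 2-pyridyl group in the 2-pyridyl member. Everything else in the two drawings is the same. Each starting molecule has C7 double-bonded to sulfur S6 and single-bonded to oxygen O5, and O5 carries an allyl group, with C8 as its methylene end, C3 in the middle and C9 as the terminal alkene carbon. Read along the chain, S6, C7, O5, C8, C3 and C9 are six atoms in a row, and the two ends of that row meet. In both reactions the new bond S6-C9 forms and O5-C8 breaks. C7-O5 rises to a double bond, S6-C7 drops to a single bond, C8-C3 rises to a double bond and C3-C9 drops to a single bond. The changed group sits directly on C7, one of the six reacting atoms. In the 2-pyridyl member the ring nitrogen stands next to the ring carbon bonded to C7. Each product has C7 double-bonded to O5 and single-bonded to S6, and S6 carries the allyl group through C9, with C8 as the terminal alkene carbon.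

Gaps of 1.0 kcal/mol or less are left uncalled; the barriers are told in electronic energy, all of them at B3LYP-D3(BJ)/def2-SVP; one set of geometries, from the gas phase, serves both media; for either member a barrier is the height above the reactant at its lowest located minimum. The members are compared by their boat transition states, and the chair ones are left out.

The barriers in the gas phase are 27.6 kcal/mol for the isopropyl member and 29.3 kcal/mol for the 2-pyridyl member; the isopropyl member's is the lower by 1.7 kcal/mol.

The isopropyl member's barrier stands at 27.0 kcal/mol and the 2-pyridyl member's at 28.1 kcal/mol in a conductor-like polarizable continuum model of toluene, a gap of 1.1 kcal/mol with the isopropyl member as the lower.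

Between the gas phase and the conductor-like model of toluene the two barriers move by -0.6 kcal/mol (the isopropyl member) and -1.2 kcal/mol (the 2-pyridyl member); the gap between the two, counted as the 2-pyridyl member's barrier less the isopropyl member's, changes from +1.7 kcal/mol to +1.1 kcal/mol, by 0.6 kcal/mol.

Taking the counted pairs of the class together, 143 pairs of 121 reactions, a barrier's move has a median size of 0.9 kcal/mol, a gap's move one of 0.3 kcal/mol, and eight of ten gaps move by no more than 0.7 kcal/mol; the order that is called in the gas phase, in 79 pairs, stands in the conductor-like model of toluene in 72, is turned round in none and is too close to call in 7; the count holds this pair too.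

For a further pair of this class, the gap in the gas phase stands for the gap in the conductor-like model of toluene, give or take 0.7 kcal/mol in eight cases of ten; a single barrier is another matter: its median move, 0.9 kcal/mol, is at least twice the gap's, 0.3 kcal/mol; these numbers are on the change of medium alone, not on how true the continuum model is.

Here the gap moves by 0.6 kcal/mol and so lies within the 0.7 kcal/mol that eight of ten keep; and the order stands: the lower barrier is the isopropyl member's in the gas phase and in the conductor-like model of toluene.

How often such an estimate holds was counted on some computed cases of the class; for further cases it may hold less often.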